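`COc1cc(/[CH:6]=[CH:7]/C=O)c(OCc2ccccc2)cc1.[cH:9]1[cH:8]o[cH:2][cH:4]1`

Do C6-C8 and C7-C2, the two new bonds of this step, stand at one length at the saddle point? A careful answer needs the structures on the table: `COc1cc(/[CH:6]=[CH:7]/C=O)c(OCc2ccccc2)cc1.[cH:9]1[cH:8]o[cH:2][cH:4]1>>c1cc(OC)cc(c1OCc1ccccc1)[C@H:6]1[C@@H:7]([C@H:2]2[CH:4]=[CH:9][C@@H:8]1O2)C=O`. In kind, the step is a Diels-Alder reaction.

Take what the drawing settles. Two bonds form, C6-C8 and C7-C2. C6-C7 drops to a single bond, and so do C8-C9 and C4-C2, while C9-C4 becomes a double bond. In the product the ring oxygen bridges C8 and C2.

What sits on the reacting atoms? C6 carries the aryl ring, which has a benzyloxy group on the carbon next to the point of attachment and a methoxy group on the carbon opposite that benzyloxy group. C7 carries the aldehyde group. In the furan, C8 and C2 each sit next to the ring oxygen, and each carries one hydrogen. On the substrate, the two alkene carbons bear different groups.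

Does that difference show in the two new bonds? How much has each bond changed at the transition state? Which partner gives electrons? A drawing answers none of these, so each needs a number. OrbMol v2 (a neural network potential) provided the energies and geometries. The potential was trained to match ωB97M-V with def2-TZVPD. A small network trained on related steps at the potential's target DFT level corrected both geometries and energies.

Take the distances. C6-C8 in the transition structure, 2.05 Å, is shorter than C7-C2, 2.12 Å. For comparison, the product has C6-C8 measuring 1.57 Å at the product end and a C7-C2 distance of 1.57 Å at the end of the path.

What has to be known next is how much bonding the saddle-point distances carry, and the charges and the Wiberg bond orders were computed with GFN2-xTB. The two new bonds have a C6-C8 bond order of 0.41 at the saddle and a C7-C2 bond order of 0.35. And the bonds of the two reactants? The alkene unit of the substrate has a C6-C7 bond order of 1.36 in the transition structure. The furan ring carries a C8-C9 bond order of 1.28, a C9-C4 bond order of 1.57 and a C4-C2 bond order of 1.30.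

Now the question of electrons. In the calculation, the furan has given up electron density at the transition state, and the substrate has taken up electron density at the transition state.

Only now do energies belong in the account. Gas-phase electronic energy is meant, counted from the complex of the two partners.

How high is the saddle point? The step carries a 26.9 kcal/mol barrier. And where does the step finish? On the product side stands an energy of reaction of -1.1 kcal/mol between the two end minima. Just one starting arrangement and conformer of the partners was followed. The carbonyl group on the alkene lies away from the diene (exo), and the other approach is not told here.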